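Look at what sits on the reacting atoms in `C[C@:8]1(c2ccoc2)[CH2:6][C:2](=O)[O:9]1>>C[C:8](c1ccoc1)=[CH2:6].O=[C:2]=[O:9]`: you find a methyl group and a furan ring on C8, and a carbonyl oxygen on C2. As drawn, from left to right, this step is a loss of carbon dioxide from a beta-lactone ([2+2] cycloreversion to an alkene). What is the molecule on the left? It is a cyclic ester with a ring of four atoms. Inside that ring, C8 is bonded to the oxygen O9 and to the methylene carbon C6, while C2 bridges C6 and O9. You will also see that C8 is drawn with a defined configuration, a mark that is gone on the product side. What stands on the right? You have two separate molecules. One is an alkene, with C8 and C6 as its double-bond carbons and the furan ring attached at C8 through a carbon that has no bond to the furan oxygen. The other is carbon dioxide, with C2 at its centre, O9 as one oxygen and the former carbonyl oxygen as the other. Which bonds are gone? C6-C2 breaks and C8-O9 breaks. And what do you gain? C6-C8, a single bond on the left, rises to a double bond, and O9-C2 rises to a double bond as well. C6 carries two hydrogens on both sides of the arrow, and in the alkene it is the methylene end.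

Reaction energies are differences between the separate, relaxed molecules of the two sides; the two levels differ in how the energy is computed, not in the structures: the geometries are those of B3LYP-D3(BJ)/def2-SVP; the comparison is of electronic energies in the gas phase. At M06-2X/def2-TZVP this step's reaction energy is -10.8 kcal/mol; at ωB97M-V/def2-TZVP it is -8.5 kcal/mol: a shift of +2.3 kcal/mol. For this class (172 counted steps), the shift has a median of +1.9 kcal/mol, eight of ten from +1.2 kcal/mol to +2.3 kcal/mol; this step is among those counted and lies at the upper end of that span. For a further step of this class, the reaction energy at ωB97M-V/def2-TZVP is estimated as the one at M06-2X/def2-TZVP plus 1.9 kcal/mol, give or take 0.7 kcal/mol (how far that span reaches from its median); the margin tells how well the one level can stand in for the other in this class, not how accurate either is. On this step: -10.8 kcal/mol plus 1.9 kcal/mol gives -8.9 kcal/mol, against -8.5 kcal/mol at ωB97M-V/def2-TZVP, 0.4 kcal/mol away, inside the margin.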